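The cyanomethyl member: `N#CC[N:1]=[N+:7]=[N-:6].COC(=O)C[C:8]#[CH:4]>>COC(=O)C[c:8]1[n:1](CC#N)[n:7][n:6][cH:4]1`

The 3-chlorophenyl member: `Clc1cccc([N:1]=[N+:7]=[N-:6])c1.COC(=O)C[C:8]#[CH:4]>>COC(=O)C[c:8]1[n:1](-c2cccc(Cl)c2)[n:7][n:6][cH:4]1`

The pair shown is made of two reactions of a single class: each time, from left to right as drawn, a 1,3-dipolar cycloaddition of an azide to an alkyne.

One thing changes between these two drawings: the group on N1, which is a cyanomethyl group in the cyanomethyl member and a 3-chlorophenyl group in the 3-chlorophenyl member. Left-hand side, both reactions: two separate molecules. One is the organic azide, an open chain of three nitrogens running N1, N7, N6, with the group attached at N1. The other is a terminal alkyne: C4 carries a hydrogen, and C8 carries a methylene that leads to the methyl ester. Right-hand side, both reactions: a single molecule built around a five-membered ring of three nitrogens and two carbons. Going round the ring, the atoms are N1, N7, N6, C4, C8. The right-hand side has two bonds that the left-hand side lacks, N1-C8 and N6-C4, and these close the ring. Nothing is gone as a connection: each pair of atoms bonded on the left is still bonded on the right, though C8-C4 is a triple bond only on the left. Now the position of the group. On both sides it stands directly on N1, an atom that gains a bond. In the cyanomethyl member a methylene is the atom on N1, and the cyano group hangs from that methylene. In the 3-chlorophenyl member a benzene ring carbon is the atom on N1, and the chlorine is meta to that carbon. In the product, the group on N1 and the ester-bearing methylene on C8 stand on adjacent ring atoms.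

Reaction energies are ranked with their signs, the more negative being the lower, and not ranked at 1.0 kcal/mol or less apart; what is compared throughout is the electronic reaction energy in the gas phase; at neither level is a structure relaxed again: reactants and products stand as optimised at B3LYP-D3(BJ)/def2-SVP; one definition serves both members: right-hand side less left-hand side, taken between the separate, relaxed molecules of the two sides.

Taken at B3LYP-D3(BJ)/def2-SVP, the reaction energy is -79.7 kcal/mol in the cyanomethyl member's case and -73.4 kcal/mol in the 3-chlorophenyl member's: a difference of 6.3 kcal/mol, and the cyanomethyl member lies lower.

At ωB97M-V/def2-TZVP the cyanomethyl member shows a reaction energy of -78.2 kcal/mol, the 3-chlorophenyl member one of -73.1 kcal/mol; the cyanomethyl member's reaction energy is the lower of the two, by 5.1 kcal/mol.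

The difference, the 3-chlorophenyl member's reaction energy less the cyanomethyl member's, is itself a reaction energy: that of a formal exchange, the 3-chlorophenyl member's reaction run forwards and the cyanomethyl member's run backwards.

From B3LYP-D3(BJ)/def2-SVP to ωB97M-V/def2-TZVP, +1.5 kcal/mol is the shift of the cyanomethyl member's reaction energy and +0.3 kcal/mol that of the 3-chlorophenyl member's; that takes the difference from +6.3 kcal/mol to +5.1 kcal/mol: a change of 1.2 kcal/mol.

Within the class (697 counted pairs from 504 reactions), a pair's difference changes by a median of 0.4 kcal/mol, against 0.6 kcal/mol for a reaction energy alone, both as sizes; in eight pairs out of ten the change is 0.8 kcal/mol or less; for the 438 pairs that can be ranked at B3LYP-D3(BJ)/def2-SVP, the ranking at ωB97M-V/def2-TZVP is the same in 398, reversed in none and too close to call in 40; this pair is one of the pairs counted for the class.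

Given a further pair from this class, the difference at B3LYP-D3(BJ)/def2-SVP is kept as the estimate at ωB97M-V/def2-TZVP, with 0.8 kcal/mol either way covering eight cases out of ten; in 398 of the 438 ranked pairs the lower member stays the same; for a single reaction energy the median shift is 0.6 kcal/mol: above a difference's 0.4 kcal/mol, yet under twice that; the accuracy of either level is not what these counts test.

Held against that rule, this pair's difference changes by 1.2 kcal/mol, outside the rule's 0.8 kcal/mol; and the cyanomethyl member keeps the lower reaction energy from B3LYP-D3(BJ)/def2-SVP to ωB97M-V/def2-TZVP.

How often such an estimate holds was counted on some computed cases of the class; for further cases it may hold less often.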